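In the reaction `[H]/N=[CH:2]/[O:5]N/[N:4]=[N:3]\C>>[H]/N=[CH:2]/[N+:4](N[O-:5])=[N:3]/C`, C2 on the left carries one hydrogen and a double bond to an imine nitrogen that bears a hydrogen of its own, and O5 is its third neighbour. This step is classed by the bonds that change in it: a carbon-nitrogen bond forms and a carbon-oxygen bond breaks; the other members are steps that start from one molecule, taken from two public data sets and computed anew, that share this pattern. Of a structure only the changing bonds, and which of them have an atom in common, decide on membership; 10 non-hydrogen atoms is the largest member's size.

The reactant is an open chain of seven non-hydrogen atoms, with no ring and no formal charge. C2 is one of its two carbons, the other being the methyl carbon, and O5 is its only oxygen. Beyond O5 stands a nitrogen that bears one hydrogen and links O5 to N4. N4 itself bears no hydrogen and is joined by a double bond to N3, which carries the methyl group. C2 and N4 stand three bonds apart in the reactant, with O5 and the linking nitrogen between them. C2-O5 breaks and C2-N4 forms in the same step. What is new in the product is the C2-N4 bond: N4 now has three neighbours, C2, the linking nitrogen and N3, and bears a formal positive charge, while O5 keeps the linking nitrogen as its sole neighbour and bears a formal negative charge.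

Measured from the minimum at the reactant end of the path, the two barriers share one level, B3LYP-D3(BJ)/def2-SVP, which also gave geometries and harmonic frequencies; the gas counts as ideal, 1 atm, 298.15 K; in this class one molecule passes through the saddle point. From electronic to Gibbs free energy a barrier adds three changes: zero-point energy, thermal enthalpy, and entropy times minus the temperature. This step's barrier: 48.4 kcal/mol in electronic energy, 47.7 kcal/mol in free energy; the correction is -0.7 kcal/mol. Over 111 counted steps of the class: a median correction of -1.6 kcal/mol, -2.4 kcal/mol to -0.5 kcal/mol for four in five; this step's correction lies inside that range. The rule to carry over: electronic barrier less 1.6 kcal/mol gives the barrier in free energy, within 1.1 kcal/mol for at least four in five counted steps. Here: 48.4 kcal/mol less 1.6 kcal/mol leaves 46.8 kcal/mol, against 47.7 kcal/mol computed: 0.9 kcal/mol apart, inside the margin.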